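What would somebody with only the structures in hand have said about this step, and how far off was it?

Let us begin with what the forecaster could see: the structures, the bonds that change, the level, the medium and the question asked, and no number of the calculation at all. The step as drawn is `CCOC(=O)C[C:2]#[CH:1].C[S:3][OH:7]>>CCOC(=O)C/[CH:2]=[CH:1]/[S@:3](C)=[O:7]`.

As drawn, from left to right, this step is a syn addition of a sulfenic acid to an alkyne over five centres, giving the vinyl sulfoxide.

Partner A is `[CH:1]#[C:2]CC(=O)OCC`, which bears C1 and C2, and partner B is `C[S:3][OH:7]`, which bears S3, H7 and O7. C1 is the terminal alkyne carbon, and C2 is the internal one, joined to the methylene next to the ester group. In partner B, S3 carries a methyl group and O7, and O7 carries H7. The drawing asks for C1-S3 and C2-H7 to form and for O7-H7 to break. The triple bond between C2 and C1 is drawn double in the product, and S3 keeps its methyl group and O7, with S3-O7 going from a single to a double bond.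

The forecaster argued that the cyclic arrangement would be well matched in size and that no high-energy intermediate would be needed. It also expected the alkyne to be a poorer acceptor than an activated alkene, and it reasoned that the geometry would constrain the approach. The forecaster inferred a figure for the barrier from those opposing points. It reasoned that the carbon-sulfur bond would gain strength while the transfer of the hydrogen would lag. The forecaster pictured C1-S3 partly formed and C2-H7 still long but clearly engaged at the saddle point. It expected that saddle point to lie midway between the two ends of the path.

Now to the calculation, and to the geometry of the saddle point. Start with the sulfur and C1: the optimised structure has C1-S3 at 2.33 Å at the transition state. The forecast of 2.35 Å for C1-S3 is 0.02 Å longer than the calculated value and counts as a hit. Next along the path comes C1-S3 at 1.81 Å at the product end of the path.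

The same walk for the carbon-hydrogen contact gives C2-H7 at 1.45 Å at the transition state. The forecast of 1.55 Å for C2-H7 is 0.10 Å longer than the calculated value and counts as a hit. Next comes C2-H7 at 1.10 Å at the product end of the path. On the oxygen side there is O7-H7 at 0.98 Å at the reactant end of the path, and next O7-H7 at 1.16 Å at the transition state.

The look of the saddle point is the next question. By bond order is meant the Wiberg bond order in the IAO basis, at B3LYP-D3(BJ)/def2-SVP. The computed structure carries C1-S3 with a bond order of 0.42 at the transition state, C2-H7 with a bond order of 0.35 and O7-H7 with a bond order of 0.52. The link between the two alkyne carbons shows C2-C1 with a bond order of 2.34. C1-S3 has covered 48% of the way to its product bond order, and C2-H7 has covered 38% of the way to its product bond order. O7-H7 has covered 38% of the way to its product bond order, and at the transition state, O7-H7 and C2-H7 are about equally far along. On average the three forming and breaking bonds stand at 41% of their change in bond order at the transition state. The blind forecast that the transition state would be central holds: the saddle point is central. Along the path the bonds change in one stage, and along the path O7-H7 and C2-H7 change together.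

Energies come next. What follows is electronic energy at ωB97M-V/def2-TZVP on geometries from B3LYP-D3(BJ)/def2-SVP in the gas phase wherever nothing else is named, with each barrier counted from the complex of the two partners. On the orbital side, the gap from the HOMO of partner B to the LUMO of partner A at B3LYP-D3(BJ)/def2-SVP, 6.2 eV, is smaller than the gap from the HOMO of partner A to the LUMO of partner B at B3LYP-D3(BJ)/def2-SVP, 7.2 eV. Bending each partner into its saddle-point shape has a price. The electronic distortion energy of partner A at B3LYP-D3(BJ)/def2-SVP in the gas phase, 19.2 kcal/mol, and that of partner B, 19.3 kcal/mol, are about the same. Against that price stands an electronic interaction energy of -30.2 kcal/mol between the two distorted partners at the transition state at B3LYP-D3(BJ)/def2-SVP in the gas phase. For the step as a whole, the calculation arrives at a reaction energy in electronic energy between the minima at the two ends of the path at ωB97M-V/def2-TZVP//B3LYP-D3(BJ)/def2-SVP in the gas phase that comes to -23.1 kcal/mol.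

That leaves the height of the pass, where the calculation gives a barrier in electronic energy above the complex of the two partners at ωB97M-V/def2-TZVP//B3LYP-D3(BJ)/def2-SVP in the gas phase that comes to 22.9 kcal/mol. The blind forecast of 18.0 kcal/mol for the barrier in electronic energy above the complex of the two partners at ωB97M-V/def2-TZVP//B3LYP-D3(BJ)/def2-SVP in the gas phase lies 4.9 kcal/mol under the calculated value.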